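`[H]/N=C(/N)[N+:5](C)([O-:8])[CH3:1]`

Notes on a methyl shift from nitrogen to oxygen.

Start with the drawing. N5 carries four groups: the methyl group C1, another methyl group, the oxygen O8, and a carbon that bears an amino group and an imino group. N5 has a formal plus charge and O8 a formal minus charge, and the two atoms are directly bonded. C1 therefore stands on the neighbour of the atom it ends up on. The reaction as drawn: `[H]/N=C(/N)[N+:5](C)([O-:8])[CH3:1]>>[H]/N=C(/N)[N:5](C)[O:8][CH3:1]`.

Read across the arrow. The C1-O8 bond forms and the C1-N5 bond breaks, in the same step. O8 stays on N5, the other methyl group and the carbon with its two nitrogen groups stay put, and the formal charges are gone on the product side.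

The saddle point and the minima on both sides were optimised at B3LYP-D3(BJ)/def2-SVP. The other two levels, B3LYP/def2-SVP and M06-2X/def2-TZVP, are single points on those geometries.

So what is open? How high is the saddle point for moving C1 across to O8? How far does that number differ from level to level? And what separates the two minima?

What follows is electronic energy at B3LYP-D3(BJ)/def2-SVP in the gas phase wherever nothing else is named, with each barrier counted from the minimum at the reactant end of the path.

Shifts go down here ahead of the barriers, one functional after another, and the dispersion term comes up in the opening one. At B3LYP-D3(BJ)/def2-SVP, in electronic energy, the D3(BJ) dispersion term moves the barrier, counted from the minimum at the reactant end of the path, by 0.9 kcal/mol, which counts as about the same. For the remaining level, in electronic energy in the gas phase, the change from B3LYP-D3(BJ)/def2-SVP to M06-2X/def2-TZVP//B3LYP-D3(BJ)/def2-SVP raises the barrier, counted from the minimum at the reactant end of the path, by 3.8 kcal/mol.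

Now the barriers themselves, in that same order. On the geometries optimised at B3LYP-D3(BJ)/def2-SVP, the saddle point's and those of the minima on both sides, the barrier in electronic energy above the minimum at the reactant end of the path in the gas phase comes to 57.0 kcal/mol at B3LYP-D3(BJ)/def2-SVP, 56.1 kcal/mol at B3LYP/def2-SVP and 60.9 kcal/mol at M06-2X/def2-TZVP.

What about the two ends of the path? Here the product minimum is set against the reactant minimum, in the same order again.

The optimised minima put the step at a -15.9 kcal/mol reaction energy in electronic energy between the minima at the two ends of the path at B3LYP-D3(BJ)/def2-SVP in the gas phase. The opening single point comes to a -17.8 kcal/mol reaction energy in electronic energy between the minima at the two ends of the path at B3LYP/def2-SVP//B3LYP-D3(BJ)/def2-SVP in the gas phase. The remaining single point gives a -13.8 kcal/mol reaction energy in electronic energy between the minima at the two ends of the path at M06-2X/def2-TZVP//B3LYP-D3(BJ)/def2-SVP in the gas phase.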